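In `COC[N:3]=[N+:8]=[N-:7].COB(OC)[C:9]#[CH:5]>>COC[n:3]1[n:8][n:7][cH:5][c:9]1B(OC)OC` two bonds have to be made, N3-C9 and N7-C5, and no bond is drawn as breaking outright. The step drawn here, read from left to right, is a 1,3-dipolar cycloaddition of an azide to an alkyne. The azide is `COC[N:3]=[N+:8]=[N-:7]`, a chain of three nitrogens. N3 stands at one end and bears a methoxymethyl group through its methylene carbon. N8 in the middle carries the formal plus charge, and N7, the bare terminal nitrogen, carries the formal minus charge. The alkyne is `[CH:5]#[C:9]B(OC)OC`, in which C9 and C5 are joined by the triple bond. C9 bears a boron atom with two methoxy groups on it, and C5 bears a hydrogen. The substituted nitrogen N3 meets the boron-bearing carbon C9, and the bare end N7 meets the hydrogen-bearing carbon C5. The product `COC[n:3]1[n:8][n:7][cH:5][c:9]1B(OC)OC` has a new five-membered ring of three nitrogens and two carbons, with no formal charges as drawn. In it, C9 carries boron and is bonded to N3, while C5 carries hydrogen and is bonded to N7. Geometries from B3LYP-D3(BJ)/def2-SVP; on them electronic energies in the gas phase, barriers from the complex of the two partners. From B3LYP-D3(BJ)/def2-SVP to B3LYP-D3(BJ)/def2-TZVP this step's barrier goes from 18.0 kcal/mol to 20.1 kcal/mol: by +2.1 kcal/mol. In its class, 34 steps computed alike, the same change comes to +2.0 kcal/mol in the median and to between +1.6 kcal/mol and +2.3 kcal/mol in eight of ten: this step lies inside that span. The rule to carry over to a next step of this class computed alike: barrier at B3LYP-D3(BJ)/def2-SVP plus the class's median gives the barrier at B3LYP-D3(BJ)/def2-TZVP, within 0.4 kcal/mol for eight of ten or more of the steps counted. On this step itself the barrier at B3LYP-D3(BJ)/def2-SVP lies 2.1 kcal/mol from the one at B3LYP-D3(BJ)/def2-TZVP; the median added brings it to 20.0 kcal/mol, 0.1 kcal/mol away: within the allowance. This step is itself among the 34 steps counted.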